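`CCC[C:3]#[N+:2][S-:6].C/[N:7]=[CH:9]/CC(F)(F)F`

Two bonds have to be made, C3-C9 and S6-N7, and nothing has to break outright in this step: `CCC[C:3]#[N+:2][S-:6].C/[N:7]=[CH:9]/CC(F)(F)F>>CCC[C:3]1=[N:2][S:6][N:7](C)[C@@H:9]1CC(F)(F)F`. The step drawn here, read from left to right, is a 1,3-dipolar cycloaddition of a nitrile sulfide to an imine. This way round is one of two ways in which these two partners could add; calculation alone does not settle which way such partners take in an experiment. Partner A is `CCC[C:3]#[N+:2][S-:6]`, which bears N2, C3 and S6, and partner B is `C/[N:7]=[CH:9]/CC(F)(F)F`, which bears N7 and C9.

Now look at the drawn atoms. C3 bears a propyl chain, and it is triply bonded to N2, which carries a formal plus, while S6 at the other end carries a formal minus. In the second molecule, N7 bears a methyl group. C9 bears a hydrogen and a methylene end that leads to the trifluoromethyl group. C9-N7 drops to a single bond, and C3-N2 is drawn triple on the left and double on the right. The product is a five-membered ring.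

That leaves plain questions for the calculation. How far apart are the reacting atoms at the transition state, and how much of each new bond is there? Which partner hands charge to the other? How high is the climb, and where does the step end?

Bond orders are Wiberg bond orders in the IAO basis and charges are IAO charges, at B3LYP-D3(BJ)/def2-SVP. The optimised structure has C3-C9 at 2.08 Å and S6-N7 at 2.57 Å at the transition state. The bond orders of the new links stand at a C3-C9 bond order of 0.37 and an S6-N7 bond order of 0.30. The two older links show a C3-N2 bond order of 2.09 and a C9-N7 bond order of 1.57. On average the two forming bonds stand at 35% of their change in bond order, and the transition state is early. In the finished ring, the new bonds have a C3-C9 distance of 1.54 Å at the product end of the path and an S6-N7 distance of 1.75 Å. How does the change run between the two ends? Along the path the bonds change in one stage.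

On the flow of charge, partner A has given up 0.09 e of charge at the transition state, and partner B has taken up 0.09 e of charge at the transition state. The sulfur end of the dipole shows it, with -0.15 e on S6 at the reactant end of the path and 0.11 e on S6 at the transition state. From the orbitals, the gap from the HOMO of partner A to the LUMO of partner B at B3LYP-D3(BJ)/def2-SVP, 5.1 eV, is smaller than the gap from the HOMO of partner B to the LUMO of partner A at B3LYP-D3(BJ)/def2-SVP, 7.0 eV.

Now for the cost of the step. Unless something else is named, barriers are counted from the separated molecules and given in free energy (low modes after Grimme, 1 M), in the gas phase, at ωB97M-V/def2-TZVP//B3LYP-D3(BJ)/def2-SVP. The climb comes out as a barrier of 29.6 kcal/mol at ωB97M-V/def2-TZVP//B3LYP-D3(BJ)/def2-SVP in the gas phase, in free energy (low modes after Grimme, 1 M), above the separated molecules. The step ends with a reaction energy of -19.3 kcal/mol at ωB97M-V/def2-TZVP//B3LYP-D3(BJ)/def2-SVP in the gas phase, in free energy (low modes after Grimme, 1 M), between the separate, relaxed molecules of the two sides.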